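Nothing is taken on trust here; each claim waits for its number.

At the reactant end of the path there are two separate molecules. One is `[CH:6]#[N+:9][CH2-:2]`, a chain of three heavy atoms in which C6 carries one hydrogen, N9 bears the formal positive charge and the methylene carbon C2 bears the formal negative charge. The other is `CC(C)C(=O)[CH:7]=[CH2:8]`, an enone whose terminal methylene carbon is C8 and whose inner alkene carbon C7 is attached to the carbonyl group, which in turn carries an isopropyl group. The product is `CC(C)C(=O)[C@@H:7]1[CH2:2][N:9]=[CH:6][CH2:8]1`, a five-membered ring with the ketone side chain on C7.

What has to happen can be read from the drawings. C6-C8 forms. C2-C7 forms. C8-C7 drops to a single bond, and C6-N9 drops from a triple to a double bond. The two ends of the three-atom chain are thus tied to the two alkene carbons, and the ring closes. The transition state found for this has the enone's carbonyl group s-cis to the reacting C8-C7 double bond.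

The drawings leave several things open. Where on the path does the energy reach its top? How high is that top? Where do the two pairs of carbon atoms stand there? Do the two new bonds change together or one after the other? And what remains unfinished close to the product end?

Before any of this can be weighed, the terms have to be fixed. For the bonds, by bond order is meant the Wiberg bond order in the IAO basis. For the energies, energies are given in electronic energy at B3LYP-D3(BJ)/def2-SVP in the gas phase, unless something else is named, and a barrier is counted from the complex of the two partners.

Now the top of the path. The things to look at there are the two carbon-carbon gaps between the partners and the energy that goes with them. The calculation finds that at 20% of the stretch of the path in which the bonds change the electronic energy at B3LYP-D3(BJ)/def2-SVP in the gas phase is 2.0 kcal/mol above the complex of the two partners, with C6-C8 at 2.32 Å (bond order 0.27), C2-C7 at 2.79 Å (0.13). As for the place of the saddle point itself, the transition state comes at 20% of the stretch of the path in which the bonds change. By the same measure, judged by how far the bond changes have come, the transition state is early.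

How much weight can one value of the climb bear? On the geometry's own level the step has a barrier of 2.0 kcal/mol in electronic energy above the complex of the two partners at B3LYP-D3(BJ)/def2-SVP in the gas phase. A single-point energy on the same geometries yields a barrier of 3.4 kcal/mol in electronic energy above the complex of the two partners at ωB97M-V/def2-TZVP//B3LYP-D3(BJ)/def2-SVP in the gas phase.

Next comes the question of sequence, which a single point of the path cannot settle for a sceptic. What is needed is a statement over the whole stretch. On that count, along the path C6-C8 changes before C2-C7. A finer mark is the place where each bond reaches the midpoint of its change: C6-C8 is half changed at 38% of the stretch of the path in which the bonds change, and C2-C7 is half changed at 58% of that stretch. Is there a resting place between the two events? In the computed profile the path runs in one stage.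

One question is left, that of the product end. There the ring atoms are all in place as drawn, and what deserves a look is each new bond's length and bond order, along with the energy already released. Close to the end of the change, at 96% of the stretch of the path in which the bonds change the electronic energy at B3LYP-D3(BJ)/def2-SVP in the gas phase is 53.4 kcal/mol below the complex of the two partners, with C6-C8 at 1.52 Å (bond order 1.00), C2-C7 at 1.82 Å (0.84).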